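Look at what is drawn, class: `O=[S:9]1CCC1.C1CCC([C:1](=[O:2])[O:5][OH:8])C1>>O=[S:9]1(=[O:8])CCC1.C1CCC([C:1]([OH:2])=[O:5])C1`. Here, partner A is `O=[S:9]1CCC1`, which bears S9, and partner B is `[O:2]=[C:1]([O:5][OH:8])C1CCCC1`, which bears C1, O2, H8, O5 and O8. In partner A, S9 stands in a four-membered ring, with a ring carbon on each side and one oxygen already on it. In partner B, C1 is the carbonyl carbon on a five-membered carbon ring. O2 is its double-bonded oxygen, and O5 links it to O8, which carries H8.

As drawn, from left to right, this step is an oxidation of a sulfoxide to a sulfone by a peracid. The barrier is computed for the neutral sulfoxide and the neutral peracid in the gas phase, so it gives no rate, and this step alone does not show how a sulfoxide compares with its sulfide.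

What has to change? S9-O8 and H8-O2 form, while O8-H8 and O8-O5 break. As drawn, O5-C1 rises to a double bond and C1-O2 drops to a single bond. Does O8 reach S9 while it still holds H8? Which bond moves first?

Take the two breaking bonds: partner B has O8-O5 measuring 1.43 Å at the reactant end of the path and O8-H8 measuring 0.99 Å. The saddle point, with a single imaginary frequency of 345i cm-1, shows lengths of 2.08 Å for S9-O8 and 1.65 Å for H8-O2 and 1.01 Å for O8-H8 and 1.83 Å for O8-O5 at the transition state.

How far has each bond come? One definition for that: by bond order is meant the Wiberg bond order in the IAO basis, by charge the IAO charge, at B3LYP-D3(BJ)/def2-SVP. O8-O5 stands at 50% of its change in bond order at the transition state, and S9-O8 stands at 32% of its change in bond order. And the hydrogen? O8-H8 stands at 8% of its change in bond order, and H8-O2 stands at 13% of its change in bond order. Along the path H8-O2 and O8-H8 change together. As for the sequence, along the path O8-O5 changes before S9-O8, and along the path O8-H8 lags behind O8-O5.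

Where does this place the transition state between the two ends? The four forming and breaking bonds have made 26% of their change in bond order on average at the transition state, and the transition state is early. The path has a single stage.

Which partner gives electrons? The orbital energies open that question: the gap from the HOMO of partner B to the LUMO of partner A at B3LYP-D3(BJ)/def2-SVP, 8.0 eV, is larger than the gap from the HOMO of partner A to the LUMO of partner B at B3LYP-D3(BJ)/def2-SVP, 5.8 eV. At the saddle point, partner A has given up 0.43 e of charge at the transition state. Now look at the oxygen that stays on C1: the charge goes from -0.15 e on O5 at the reactant end of the path to -0.34 e on O5 at the transition state.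

How high is the climb? For the energies, unless something else is named, an energy here is an electronic energy at ωB97M-V/def2-TZVP on geometries from B3LYP-D3(BJ)/def2-SVP in the gas phase and a barrier is counted from the complex of the two partners. The calculation gives a 23.8 kcal/mol barrier at ωB97M-V/def2-TZVP//B3LYP-D3(BJ)/def2-SVP in the gas phase, in electronic energy, above the complex of the two partners. And where does the step end? The computed path closes with a reaction energy of -76.1 kcal/mol at ωB97M-V/def2-TZVP//B3LYP-D3(BJ)/def2-SVP in the gas phase, in electronic energy, between the minima at the two ends of the path.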